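Bonds to make in `O=[C:7]=[CH:2]F.O=[C:5]=[CH:9]C(F)(F)F>>O=[C:7]1[C@H:2](F)[C:5](=O)[C@@H:9]1C(F)(F)F`: C2-C5 and C7-C9. The step drawn here, read from left to right, is a [2+2] cycloaddition of two ketenes to a cyclobutane-1,3-dione. Left side, two different ketenes. One is fluoroketene: C7 is its central carbon, double-bonded to oxygen and to C2, and C2 carries one fluorine and one hydrogen. The other is trifluoromethylketene: C5 is its central carbon, double-bonded to oxygen and to C9, and C9 carries a trifluoromethyl group and one hydrogen. Right side, one molecule: a cyclobutanedione with a fluorine on one ring carbon and a trifluoromethyl group on another. Each new bond joins the central carbon of one ketene to the substituted end of the other: C2-C5 ties fluorine-bearing C2 to C5, and C7-C9 ties C7 to trifluoromethyl-bearing C9. C2-C7 drops to a single bond, and C9-C5 drops to a single bond; these were the carbon-carbon double bonds of the two ketenes. The four-membered ring runs C7, C2, C5, C9 and back to C7, with C7 and C5 as its two carbonyl carbons. C2 and C9 are stereocentres, and the product is drawn with a defined configuration at both. The two levels differ in how the energy is computed, not in the structures: the geometries are those of B3LYP-D3(BJ)/def2-SVP; all energies are electronic energies in the gas phase; reaction energies are differences between the separate, relaxed molecules of the two sides. From B3LYP/def2-SVP to B3LYP-D3(BJ)/def2-SVP this step's reaction energy goes from -28.3 kcal/mol to -33.0 kcal/mol; that is a shift of -4.7 kcal/mol. In this class, with 52 steps counted, the same change of level shifts the reaction energy by -7.3 kcal/mol in the median, by -7.9 kcal/mol to -5.2 kcal/mol in eight of ten; this step is not among those counted; it lies over that span. On a further step of the class, take 7.3 kcal/mol off its reaction energy at B3LYP/def2-SVP to estimate the one at B3LYP-D3(BJ)/def2-SVP, usually to within 2.1 kcal/mol (how far that span reaches from its median); the margin is on the shift between the two levels alone, not on how accurate either level is. This step by the rule: -28.3 kcal/mol less 7.3 kcal/mol comes to -35.6 kcal/mol; at B3LYP-D3(BJ)/def2-SVP the calculation gives -33.0 kcal/mol; the difference, 2.6 kcal/mol, is outside the margin.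

How often such an estimate holds was counted on some computed cases of the class; for further cases it may hold less often.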